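`[RhH:3]<-1(<-[P](C(C)(C)C)(C(C)(C)C)C(C)(C)C)(<-[C-:1]#[O+])(<-[C-]#[O+])<-[CH:2](=[CH2:4]1)[C@H](n1ccnc1)c1ccc(cc1)-c1ccc(cc1)F`

Start with the organic partner: a terminal alkene whose carbons C2 and C4 hold on to rhodium, Rh3, side-on. C2 carries a branched carbon, and that carbon bears an imidazole ring, linked through nitrogen, and a biaryl group with fluorine on its far ring. Here is the step: `[RhH:3]<-1(<-[P](C(C)(C)C)(C(C)(C)C)C(C)(C)C)(<-[C-:1]#[O+])(<-[C-]#[O+])<-[CH:2](=[CH2:4]1)[C@H](n1ccnc1)c1ccc(cc1)-c1ccc(cc1)F>>[Rh:3](<-[P](C(C)(C)C)(C(C)(C)C)C(C)(C)C)(<-[C-]#[O+])([C@@H:2]([CH3:4])[C@H](n1ccnc1)c1ccc(-c2ccc(cc2)F)cc1)<-[C-:1]#[O+]`. Arrows in the drawing mark ligand atoms that lend electrons to the metal, and arrows from neighbouring carbons stand for one side-on hold. What sits on the metal? The ligands on Rh3 at the start include tri-tert-butylphosphine and two carbon monoxide ligands, and H3 sits on Rh3 as well. What happens here is a hydride shift from rhodium to the end carbon of a bound alkene. As drawn, C4-H3 forms, and Rh3-H3 and Rh3-C4 break. In the end form C2 alone holds the organic group on Rh3, C4 has become its methyl end, and the phosphine and both carbon monoxide ligands remain in place. A neural network potential named OrbMol v2 provided the energies and coordinates. The alkene starts turned across the bond from Rh3 to H3 and must line up on the way.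

A forecaster took this on with the kind of step, the drawing and a short note on the start, and no number. It saw a crowded metal hydride with a full electron count, and it reasoned that turning the alkene cost the metal part of its hold, as the metal gave electrons back to the alkene less well on the way. It folded that cost into the climb, while still placing the saddle at the hydrogen transfer itself. It then judged that leaving C2, with its heavy branched load, on the metal beside the large phosphine added to the barrier, compared with the linear route. For the end form it pictured an electron-short alkyl, probably near square planar, perhaps helped by a weak contact from a nearby carbon-hydrogen bond. The new carbon-hydrogen bond was strong, it argued, but losing the alkene's hold and leaving the metal short of electrons outweighed that gain, and relief of crowding repaid only part, which left the step slightly uphill. It took the saddle to be tight, with the metal-hydrogen bond stretched only a little and the forming carbon-hydrogen bond still long.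

Now for what the calculation found. How far has the hydrogen travelled at the top? Rh3-H3 runs from 1.54 Å before the step to 1.61 Å at the saddle, and at the transition state C4-H3 is 1.51 Å, after the step 1.09 Å. The guess for Rh3-H3 in the transition state, 1.62 Å, ended up 0.01 Å too long. For C4-H3 in the transition state the forecast was 1.70 Å, 0.19 Å too long. And how do the carbons sit on the metal there? Rh3-C4 reads 2.23 Å in the transition structure, and at the saddle point Rh3-C2 is 2.15 Å. The angle C2-Rh3-H3 is 73° in the transition state. What becomes of the alkene's own bond? C2-C4 moves from 1.40 Å through 1.44 Å at the saddle point to 1.54 Å. What about the carbon monoxide at C1? Rh3-C1 is 1.92 Å before the step, 1.96 Å at the saddle and 1.86 Å after the step.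

OrbMol v2 approximates ωB97M-V/def2-TZVPD, and a small network trained at this level on like steps corrected the electronic energies. Zero-point energy is missing from the electronic energies, while a hydrogen moves in this step. Barriers count from the starting form, in gas-phase electronic energy. How steep is the way up? The calculation gives a climb of 15.7 kcal/mol to the saddle point. One starting conformer lies behind the barrier. On the barrier the forecaster named 13.0 kcal/mol, which is 2.7 kcal/mol too low. Where does the step end? Counted from the start, the final form is 4.6 kcal/mol lower, which leaves 20.3 kcal/mol for the reverse step. The forecast of 3.0 kcal/mol for the end minus the start turned out 7.6 kcal/mol too high. Forms with the ligands rearranged were not computed. Only this step of the cycle was computed.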